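Start with what has to be made and broken, with the labels on the reaction as drawn: `COC(=O)[N-:8]/[N+:5](C)=[N:4]/C.COC(=O)[CH:6]=[CH2:3]>>COC(=O)[N:8]1[N:5](C)[N:4](C)[C@H:6](C(=O)OC)[CH2:3]1`. As drawn, from left to right, this step is a 1,3-dipolar cycloaddition of an azimine to an alkene. Two bonds have to be made, N4-C6 and N8-C3. The two double bonds at the reacting atoms are the ones that change: N4-N5 drops to a single bond and C6-C3 drops to a single bond. Nothing is cut outright: each of these two atom pairs stays joined.

The azimine, `C/[N:4]=[N+:5](\C)[N-:8]C(=O)OC`, is an open chain of three nitrogens in the order N8, N5, N4. As drawn it carries two formal charges, minus on N8 and plus on N5, the central atom, and the molecule as a whole is neutral. N8 bears a methoxycarbonyl group. N5 bears a methyl group, and N4 bears a methyl group too, with its double bond running back to N5. The two ends of the chain, N8 and N4, are the atoms that take up new partners.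

The alkene, `[CH2:3]=[CH:6]C(=O)OC`, is methyl acrylate. Its two reacting carbons are different: C6 bears the methyl ester group and one hydrogen, and C3 is the bare methylene end with two hydrogens. The pairing in this step puts the ester-bearing carbon C6 on N4 and the methylene end C3 on N8, the nitrogen with the methoxycarbonyl group.

The product has a new five-membered ring of N8, N5, N4, C6 and C3, three nitrogens in a row and two carbons, with both drawn charges gone. Each of the three nitrogens keeps its group, and C6 is a stereocentre as drawn.

On geometries from B3LYP-D3(BJ)/def2-SVP throughout: electronic energies in the gas phase, with barriers from the complex of the two partners. The barriers here count from the complex to which the two molecules first bind: at B3LYP-D3(BJ)/def2-SVP it lies 11.6 kcal/mol below them, and from them the barrier would read -5.0 kcal/mol, a negative number. One caution: in a basis of this size each partner borrows the other's basis functions once the two are close, which lowers the complex and the transition state by a few kcal/mol against the separated molecules (basis-set superposition). Between B3LYP-D3(BJ)/def2-SVP and ωB97M-V/def2-TZVP this step's barrier moves by +3.9 kcal/mol: from 6.6 kcal/mol to 10.5 kcal/mol. That move has a median of +4.7 kcal/mol in its class (186 steps computed alike) and runs from +2.8 kcal/mol to +6.3 kcal/mol in eight of ten: this step lies inside that span. What to allow for on a next step of this class computed alike: 1.9 kcal/mol around the barrier at B3LYP-D3(BJ)/def2-SVP with the class's median added, as in eight of ten or more of these steps. For this step too the sum came within the allowance: 11.3 kcal/mol, 0.8 kcal/mol from its barrier at ωB97M-V/def2-TZVP; without the median added the miss is 3.9 kcal/mol; this step is one of the 186 steps counted.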